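Look at what sits around the reacting atoms in the drawing: `C[C:5]([CH-:8][N+:1](C1OCCO1)=[CH2:2])=[C:4](C)[CH3:9]>>C/[C:5](=[CH:8]/[N:1](C1OCCO1)[CH3:2])[C:4](C)=[CH2:9]`. C2 is a methylene end, double-bonded to the positively charged N1, and N1 also carries a ring holding two oxygen atoms. C8, the carbon with the negative charge, joins N1 to C5. C5 bears a methyl group and is double-bonded to C4. C4 bears a methyl group of its own and also C9, a further methyl carbon, which holds H9.

What has to change? H9-C2 forms and H9-C9 breaks. C9-C4 rises to a double bond and C5-C8 rises to a double bond, while C4-C5 drops to a single bond and N1-C2 drops to a single bond.

As drawn, from left to right, this step is a [1,6] shift of hydrogen from a methyl group, cis to the dipole on the far carbon of the vinyl group, to the methylene end of a vinyl azomethine ylide, giving an N-methyl-1-aminodiene.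

So how high is the barrier to this move? Does it stay one number whichever kind of energy you pick? And from where do you count it?

Fix the convention at the outset: unless something else is named, barriers are counted from the reactant at its lowest located minimum and given in electronic energy, in the gas phase, at ωB97M-V/def2-TZVP//B3LYP-D3(BJ)/def2-SVP. In the calculation, you start from a 5.8 kcal/mol barrier at ωB97M-V/def2-TZVP//B3LYP-D3(BJ)/def2-SVP in the gas phase, in electronic energy, above the reactant at its lowest located minimum.

Now walk through the kinds of energy. With the vibrational ground state included, the saddle point stands at a 4.2 kcal/mol barrier at ωB97M-V/def2-TZVP//B3LYP-D3(BJ)/def2-SVP in the gas phase, in electronic energy with zero-point energy, above the reactant at its lowest located minimum. Enthalpy comes next, and the step has a 3.5 kcal/mol barrier at ωB97M-V/def2-TZVP//B3LYP-D3(BJ)/def2-SVP in the gas phase, in enthalpy, above the reactant at its lowest located minimum. The enthalpy of activation is the difference in heat content between the saddle point and the reactant, with the vibrational and thermal terms included alongside the electronic energy.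

What about free energy? The harmonic treatment brings a 4.3 kcal/mol barrier at ωB97M-V/def2-TZVP//B3LYP-D3(BJ)/def2-SVP in the gas phase, in free energy (harmonic, 1 atm), above the reactant at its lowest located minimum. Treating the low modes separately brings a 4.6 kcal/mol barrier at ωB97M-V/def2-TZVP//B3LYP-D3(BJ)/def2-SVP in the gas phase, in free energy (low modes after Grimme, 1 atm), above the reactant at its lowest located minimum.

Next, take the standard state. The harmonic treatment now carries a 4.3 kcal/mol barrier at ωB97M-V/def2-TZVP//B3LYP-D3(BJ)/def2-SVP in the gas phase, in free energy (harmonic, 1 M), above the reactant at its lowest located minimum. With the low modes treated separately, the step carries a 4.6 kcal/mol barrier at ωB97M-V/def2-TZVP//B3LYP-D3(BJ)/def2-SVP in the gas phase, in free energy (low modes after Grimme, 1 M), above the reactant at its lowest located minimum.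

And the starting point? The path has an end of its own on the reactant side, and the saddle point carries a 5.8 kcal/mol barrier at ωB97M-V/def2-TZVP//B3LYP-D3(BJ)/def2-SVP in the gas phase, in electronic energy, above the minimum at the reactant end of the path.

Where does the step lead? The step shows a reaction energy of -26.6 kcal/mol at B3LYP-D3(BJ)/def2-SVP in the gas phase, in electronic energy, between the minima at the two ends of the path. It also shows a reaction energy of -31.2 kcal/mol at ωB97M-V/def2-TZVP//B3LYP-D3(BJ)/def2-SVP in the gas phase, in electronic energy, between the minima at the two ends of the path.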